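`N#Cc1ccc([C@@H:2]([C:5]#[CH:6])[O:7][CH:1]=[CH2:3])cc1`

On C2 of the reaction `N#Cc1ccc([C@@H:2]([C:5]#[CH:6])[O:7][CH:1]=[CH2:3])cc1>>N#Cc1ccc([CH:2]=[C:5]=[CH:6][CH2:3][CH:1]=[O:7])cc1` sit four groups: a hydrogen, a benzene ring with a cyano group para to C2, the alkyne carbon C5 and the ether oxygen O7. As drawn, from left to right, this step is a propargyl Claisen-type [3,3]-sigmatropic rearrangement to an allene. The reactant `[CH:6]#[C:5][C@@H:2]([O:7][CH:1]=[CH2:3])c1ccc(C#N)cc1` has C2 as its one stereocentre as drawn. O7 joins C2 to C1, the inner carbon of a vinyl group; C1 bears one hydrogen, and its neighbour C3 is a methylene end with two hydrogens. C5 bears no hydrogen and is joined by a triple bond to C6, the terminal alkyne carbon, which bears one hydrogen. The reacting atoms therefore make up an open chain of C3, C1, O7, C2, C5 and C6, with the vinyl end C3 and the alkyne end C6 at its two termini. These termini are unbonded in the reactant. In the step, one bond forms and one breaks: C3-C6 forms, and O7-C2 breaks. Along the chain, the orders of the remaining four bonds change: C1-O7 rises to a double bond, C3-C1 drops to a single bond, C2-C5 rises to a double bond, and C5-C6 drops from a triple to a double bond. At the saddle point the reacting atoms form a ring of six atoms. The benzene ring and its cyano group stay attached to C2, and none of their bonds is among those that change. New in the product `N#Cc1ccc([CH:2]=[C:5]=[CH:6][CH2:3][CH:1]=[O:7])cc1` are an aldehyde group at C1 and an allene unit running through C2, C5 and C6, in which C6 bears a hydrogen and the methylene carbon C3. Geometries from B3LYP-D3(BJ)/def2-SVP; on them electronic energies in the gas phase, barriers from the reactant at its lowest located minimum. At B3LYP-D3(BJ)/def2-SVP this step's barrier is 23.7 kcal/mol, at B3LYP-D3(BJ)/def2-TZVP 21.9 kcal/mol: a move by -1.8 kcal/mol. For that change the class's median is -1.1 kcal/mol over 112 steps computed alike; eight of ten lie between -1.8 kcal/mol and +0.3 kcal/mol; this step lies at the lower edge of that span. The barrier at B3LYP-D3(BJ)/def2-SVP with the class's median added came within 1.4 kcal/mol of the barrier at B3LYP-D3(BJ)/def2-TZVP in eight of ten or more of these steps: allow for as much on a next step of the class. For this step too the sum came within the allowance: 22.6 kcal/mol, 0.7 kcal/mol from its barrier at B3LYP-D3(BJ)/def2-TZVP; without the median added the miss is 1.8 kcal/mol; this step is one of the 112 steps counted.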